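`C[C:8](=O)[O:9]/[C:5](C)=[CH:6]\[C:4](C)=[N:1]\CC#N`

Which groups stand at the reacting atoms? C8 is an acetyl carbon, with a methyl group and a carbonyl oxygen, and it is bound to O9. O9 sits on C5, which bears a methyl group and a double bond to C6. C6 carries one hydrogen and is joined to C4, which bears a methyl group and a double bond to the imine nitrogen N1. N1 carries the cyanomethyl group. The reaction as drawn is `C[C:8](=O)[O:9]/[C:5](C)=[CH:6]\[C:4](C)=[N:1]\CC#N>>C[C:8](=O)[N:1](CC#N)/[C:4](C)=[CH:6]\[C:5](C)=[O:9]`. The step drawn here, read from left to right, is a 1,5-shift of an acyl group from oxygen to nitrogen. What has to change? N1-C8 forms and O9-C8 breaks. Along the chain, C4-C6 rises to a double bond and C5-O9 rises to a double bond, while N1-C4 drops to a single bond and C6-C5 drops to a single bond.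

How hard should this be? The forecaster thought an imine nitrogen only moderately nucleophilic. It reasoned that the cyanomethyl group on N1 should make the attack on C8 harder. On the other side the forecaster argued that the tethered ends would pay no conformational price beyond a slight twist of the chain, and that the ester carbonyl would be a reasonably good electrophile. The forecaster judged the barrier from these opposing arguments. For the overall change the forecaster reasoned that an amide should be a gain over an ester, and that a ketone double bond should be a gain over an imine double bond. It expected the nitrogen lone pair feeding into the new carbonyl to add stabilization. The step should therefore run downhill.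

Before any energy is quoted, what has to be fixed? The level is ωB97M-V/def2-TZVP//B3LYP-D3(BJ)/def2-SVP in the gas phase and the energies are given in electronic energy, unless something else is named; a barrier is counted from the reactant at its lowest located minimum. On those terms, the saddle point of the shift stands at a barrier in electronic energy above the reactant at its lowest located minimum at ωB97M-V/def2-TZVP//B3LYP-D3(BJ)/def2-SVP in the gas phase that comes to 8.6 kcal/mol. The blind forecast of 25.0 kcal/mol for the barrier in electronic energy above the reactant at its lowest located minimum at ωB97M-V/def2-TZVP//B3LYP-D3(BJ)/def2-SVP in the gas phase was 16.4 kcal/mol too high.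

Does the figure survive a change of method on unchanged structures? Keeping the structures of the saddle point and of the minima on both sides as B3LYP-D3(BJ)/def2-SVP gave them, the barrier in electronic energy above the reactant at its lowest located minimum in the gas phase is 5.8 kcal/mol at B3LYP-D3(BJ)/def2-SVP, 8.1 kcal/mol at B3LYP/6-31G(d), 6.6 kcal/mol at B3LYP-D3(BJ)/6-31G(d), 4.0 kcal/mol at PBE0-D3(BJ)/def2-SVP and 8.6 kcal/mol at ωB97M-V/def2-TZVP. How far does each sit from the level that made the geometries? Set against B3LYP-D3(BJ)/def2-SVP, B3LYP/6-31G(d)//B3LYP-D3(BJ)/def2-SVP raises the barrier, counted from the reactant at its lowest located minimum, by 2.3 kcal/mol, both in electronic energy in the gas phase. Next, set against B3LYP-D3(BJ)/def2-SVP, B3LYP-D3(BJ)/6-31G(d)//B3LYP-D3(BJ)/def2-SVP moves the barrier, counted from the reactant at its lowest located minimum, by 0.8 kcal/mol, which counts as about the same, both in electronic energy in the gas phase. Then, set against B3LYP-D3(BJ)/def2-SVP, PBE0-D3(BJ)/def2-SVP//B3LYP-D3(BJ)/def2-SVP lowers the barrier, counted from the reactant at its lowest located minimum, by 1.8 kcal/mol, both in electronic energy in the gas phase.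

What does a surrounding medium do? Going from the gas phase to a conductor-like polarizable continuum model of acetonitrile at B3LYP-D3(BJ)/def2-SVP, in electronic energy, lowers the barrier, counted from the reactant at its lowest located minimum, by 1.3 kcal/mol. A second model gives its own answer: going from the gas phase to the SMD (solvation model based on density) continuum model of acetonitrile at B3LYP-D3(BJ)/def2-SVP, in electronic energy, lowers the barrier, counted from the reactant at its lowest located minimum, by 1.2 kcal/mol. The remaining solvent comes next, and going from the gas phase to a conductor-like polarizable continuum model of toluene at B3LYP-D3(BJ)/def2-SVP, in electronic energy, moves the barrier, counted from the reactant at its lowest located minimum, by 0.7 kcal/mol, which counts as about the same. Finally, going from the gas phase to the SMD (solvation model based on density) continuum model of toluene at B3LYP-D3(BJ)/def2-SVP, in electronic energy, moves the barrier, counted from the reactant at its lowest located minimum, by 0.7 kcal/mol, which counts as about the same.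

Where does the step lead? The path ends on a reaction energy of -13.9 kcal/mol in electronic energy between the minima at the two ends of the path at B3LYP-D3(BJ)/def2-SVP in the gas phase. The calculation also has a reaction energy of -12.1 kcal/mol in electronic energy between the minima at the two ends of the path at ωB97M-V/def2-TZVP//B3LYP-D3(BJ)/def2-SVP in the gas phase. The step yields a reaction energy of -8.3 kcal/mol in electronic energy between the separate, relaxed molecules of the two sides at ωB97M-V/def2-TZVP//B3LYP-D3(BJ)/def2-SVP in the gas phase. The blind forecast of -18.0 kcal/mol for the reaction energy in electronic energy between the separate, relaxed molecules of the two sides at ωB97M-V/def2-TZVP//B3LYP-D3(BJ)/def2-SVP in the gas phase was 9.7 kcal/mol too low.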